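Reading the drawing of the methyl case: `C[C:5]([CH:9]=[CH2:4])=[CH2:6].O=[N+]([O-])[C:3]#[C:2]C(F)(F)F>>C[C:5]1=[CH:9][CH2:4][C:2](C(F)(F)F)=[C:3]([N+](=O)[O-])[CH2:6]1`. The alkyne `O=[N+]([O-])[C:3]#[C:2]C(F)(F)F` has a nitro group on C3 and a trifluoromethyl group on C2, so each of its two reacting carbons already carries a group. The diene `[CH2:4]=[CH:9][C:5](=[CH2:6])C` reacts through its two methylene ends, C4 and C6. Two bonds form, C4-C2 and C6-C3, and the reacting atoms make a ring of six atoms. As drawn, C9-C5 rises to a double bond, while C4-C9 and C5-C6 drop to single bonds and C2-C3 drops from a triple to a double bond. The methyl product is `CC1=CCC(C(F)(F)F)=C([N+](=O)[O-])C1`.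

The one change: the methyl group on C5 becomes a phenyl group, giving the diene `[CH2:4]=[CH:9][C:5](=[CH2:6])c1ccccc1` and the product `O=[N+]([O-])[C:3]1=[C:2](C(F)(F)F)[CH2:4][CH:9]=[C:5](c2ccccc2)[CH2:6]1`. C5 itself forms no new bond. It sits next to C6, which does, and C9 lies between it and C4. The alkyne stays the same.

The forecaster reasoned that both groups would release electrons into the diene. The forecaster expected phenyl to do this better than methyl through conjugation. It thought the strongly activated alkyne would reward the better donor. A twisted phenyl at the transition state should pass on only part of that help. The forecaster concluded that the phenyl member should have the lower barrier, and it put a figure on the gap.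

Convention for everything below: unless the sentence names something else, read every energy as electronic energy at ωB97M-V/def2-TZVP on geometries from B3LYP-D3(BJ)/def2-SVP in the gas phase and every barrier as measured from the separated molecules. The blind forecast that the phenyl member would have the lower barrier holds: the barrier in electronic energy above the separated molecules at ωB97M-V/def2-TZVP//B3LYP-D3(BJ)/def2-SVP in the gas phase for the methyl member, 8.1 kcal/mol, is higher than that for the phenyl member, 6.3 kcal/mol. The size of the gap: the blind forecast of 2.0 kcal/mol for the gap by which the phenyl member would lie below the other, both barriers taken in electronic energy above the separated molecules at ωB97M-V/def2-TZVP//B3LYP-D3(BJ)/def2-SVP in the gas phase, came out 0.2 kcal/mol too large, which counts as a hit. Going from one member to the other, the barrier in electronic energy above the separated molecules at ωB97M-V/def2-TZVP//B3LYP-D3(BJ)/def2-SVP in the gas phase of the phenyl member lies 1.8 kcal/mol below that of the methyl member.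

Now the two saddle points, and for the rest of these notes, bond orders are Wiberg bond orders in the IAO basis and charges are IAO charges, at B3LYP-D3(BJ)/def2-SVP. The methyl member shows C4-C2 at 2.40 Å and C6-C3 at 2.37 Å at the transition state of the methyl member. The phenyl member shows C4-C2 at 2.45 Å and C6-C3 at 2.36 Å at the transition state of the phenyl member.

The bond to ask about next is C6-C3, at the diene end beside C5. The two members are about the same in the C6-C3 distance, the charge on C4, the charge on C6, the charge on C2 and the charge on C3, all at the transition state.

Then C4-C2, at the other end of the diene. C4-C2 at the transition state of the phenyl member, 2.45 Å, is longer than that bond at the transition state of the methyl member, 2.40 Å. Inside the phenyl member, C6-C3 at the transition state of the phenyl member, 2.36 Å, is shorter than C4-C2, 2.45 Å.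

Progress of the two bonds, member by member: C4-C2 and C6-C3 are about equally far along at the transition state of the methyl member, and C6-C3 and C4-C2 are about equally far along at the transition state of the phenyl member. On the position along the path, the transition state is early in both members.

Where the step ends: the reaction energy in electronic energy between the separate, relaxed molecules of the two sides at ωB97M-V/def2-TZVP//B3LYP-D3(BJ)/def2-SVP in the gas phase for the methyl member, -87.3 kcal/mol, and that for the phenyl member, -87.6 kcal/mol, are about the same.

A second pair of barriers to keep beside these: the barrier in electronic energy above the separated molecules at B3LYP-D3(BJ)/def2-SVP in the gas phase for the phenyl member, -0.1 kcal/mol, is lower than that for the methyl member, 2.8 kcal/mol.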